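The bonds to make and break can all be read off the scheme, so that is where I start: `C[Si](C)(C)[C:9](=[CH2:5])[CH-:6][N+:1](C)=[CH2:8]>>C[Si](C)(C)[C:9]1=[CH:6][N:1](C)[CH2:8][CH2:5]1`. The step drawn here, read from left to right, is a 1,5-electrocyclisation of a C-vinyl azomethine ylide.

Take the one new bond. C8-C5 forms, and it joins the two methylene ends of a chain of five atoms, which runs C5, C9, C6, N1, C8 in that order. Now go along the chain itself. C9-C5 is a double bond on the left and drops to a single bond on the right. N1-C8 is also a double bond on the left and drops to a single bond on the right. C6-C9 is a single bond on the left and rises to a double bond on the right. That is the whole list of changes: one bond made, two double bonds taken down to single bonds, one single bond taken up to a double bond, and nothing cut outright.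

The starting material is `[CH2:5]=[C:9]([CH-:6][N+:1](=[CH2:8])C)[Si](C)(C)C`. It carries two formal charges on neighbouring atoms, a plus on N1 and a minus on C6. The product is `C[N:1]1[CH:6]=[C:9]([Si](C)(C)C)[CH2:5][CH2:8]1`, and it carries no formal charges. It is a five-membered ring of one nitrogen and four carbons, with one double bond in the ring. That double bond is C6-C9, and N1 is attached directly to its C6 end.

Next, what the reacting atoms carry. C9 bears the trimethylsilyl group on both sides of the arrow, so the silicon ends up on a ring carbon of the double bond. N1 bears a methyl group on both sides, and in the product it is the ring nitrogen. C6 carries one hydrogen on both sides. C5 and C8 each carry two hydrogens on both sides, and in the product they are the two neighbouring methylene groups of the ring. Every hydrogen stays on the atom that held it, and the three methyl groups on silicon stay where they are.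

Energies are electronic, at B3LYP-D3(BJ)/def2-SVP in the gas phase, counted from the minimum at the reactant end of the path; how far a bond has come means the share made of its change in Wiberg bond order between the path's two ends. This step's barrier is 8.2 kcal/mol and its reaction energy -42.4 kcal/mol. At the saddle point C8-C5 measures 2.51 Å (bond order 0.42). At the saddle point the forming bond has come 29% of its way; its class, 95 steps computed alike, has a median of 31%, with eight of ten from 30% to 33%: this step lies at the lower edge of that span, within a point of its end. These steps split at their median reaction energy, -40.9 kcal/mol: the more downhill half has its saddle points at a median of 31%, the other half at 32%: within a point of each other: in this class the two halves do not part; this step is of the more downhill half. Three classes computed alike, in the order of their median reaction energies, each with that median and with the median of how far the bonds have come at its saddle points: this step's class, 95 steps: -40.9 kcal/mol, 31%; a 1,3-dipolar cycloaddition of a nitrile oxide to a carbonyl group, 50 steps: -28.4 kcal/mol, 30%; an azide-tetrazole ring closure, 385 steps: +0.9 kcal/mol, 36%. On a next step of this step's class allow for 2 points to either side of the class's median: eight of ten or more of its steps lie within that. At the more reliable ωB97M-V/def2-TZVP the median reaction energy for the azide-tetrazole ring closure would be about -5 kcal/mol in place of +0.9 kcal/mol, so over half of the steps counted for it are downhill, not uphill.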